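`N#CC[N:5]=[N+:3]=[N-:6].NC(=O)[CH:9]=[CH2:7]`

Looking at the groups on the reacting atoms as drawn: the azide carries a cyanomethyl group on N5, and the alkene carries a carboxamide group on C9, while C7 is a bare methylene end. The whole step: `N#CC[N:5]=[N+:3]=[N-:6].NC(=O)[CH:9]=[CH2:7]>>N#CC[N:5]1[N:3]=[N:6][CH2:7][C@H:9]1C(N)=O`. The step drawn here, read from left to right, is a 1,3-dipolar cycloaddition of an azide to an alkene.

The azide `N#CC[N:5]=[N+:3]=[N-:6]` is a chain of three nitrogens, N5, N3 and N6, drawn with a formal plus on N3 and a formal minus on N6. The alkene `[CH2:7]=[CH:9]C(N)=O` is acrylamide, with its double bond between C9 and C7; C9 is the carbon attached to the carbonyl of the amide. Two bonds form: N5-C9, joining the substituted nitrogen to the amide-bearing carbon, and N6-C7, joining the end nitrogen to the methylene end. N5-N3 drops to a single bond, and C9-C7 drops to a single bond. The product `N#CC[N:5]1[N:3]=[N:6][CH2:7][C@H:9]1C(N)=O` is a ring of five atoms, N5, N3, N6, C7 and C9, with both formal charges gone and a double bond drawn between N3 and N6. C9 now has four different substituents, namely hydrogen, N5, C7 and the amide carbon, and it is drawn as one stereocentre.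

No structure was relaxed in a solvent model: each such model acts on the gas-phase geometries as they are; as its zero a barrier has the separated molecules; the level is B3LYP-D3(BJ)/def2-SVP throughout, and the kind of energy is electronic. For this step a barrier of 8.6 kcal/mol in the gas phase stands beside one of 10.8 kcal/mol in a conductor-like polarizable continuum model of toluene: the change of medium shifts the barrier by +2.2 kcal/mol. Across the 759 steps counted in this class, the shifts centre on a median of +0.9 kcal/mol, with eight of ten inside +0.4 kcal/mol to +1.6 kcal/mol; this step belongs to those counted and lies above that span. When a further step of the class is taken up, the barrier in the gas phase plus 0.9 kcal/mol serves as the estimate of the one in the conductor-like model of toluene; the margin on that is 0.7 kcal/mol, the span's greatest distance from the median; the margin takes up the spread of the shift: how near a continuum model comes to a real solvent is another matter; more than half of the median shift is margin here (0.7 kcal/mol of 0.9 kcal/mol): the direction carries to a further step, the size much less so. Worked through for this step, 8.6 kcal/mol plus 0.9 kcal/mol equals 9.5 kcal/mol; the barrier computed in the conductor-like model of toluene is 10.8 kcal/mol; the gap, 1.3 kcal/mol, lies outside the margin; the barrier in the gas phase, left as it is, lies 2.2 kcal/mol from the value computed in the conductor-like model of toluene.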